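The forecaster thought first of a carbon shift from one end of the nitrogen-oxygen unit to the other. The drawn structures set the frame. The reactant is `C/C=[CH:8]\[N+:6](=C\N)[O-:2]`, in which C8 of the propenyl group is bonded to the positively charged N6, and N6 carries the negatively charged O2. The product is `C/C=[CH:8]\[O:2]/[N:6]=C\N`, in which C8 is bonded to O2 and both formal charges are gone. Between these two pictures C8-O2 forms and C8-N6 breaks. The reacting atoms C8, N6 and O2 make a ring of three atoms at the saddle point.

The forecaster reasoned that C8 would have to sit over the nitrogen-oxygen bond, partly bonded to both atoms. It reasoned that such a tight three-centre arrangement should have poor overlap, so that the climb should be costly. The forecaster argued that a neighbouring carbon-carbon double bond could spread some charge or radical character on C8, and that this should ease the climb only somewhat, but the premise is mistaken: C8 is itself part of the double bond, vinylic rather than allylic. The amino group was thought to soften the positive charge on nitrogen. The forecaster judged that the anionic oxygen would need only to have C8 within reach. The forecaster held that the neutral product should be the steadier side, so that the transition state should not be late. It reasoned that the geometry would force the two partial bonds to stretched lengths close to one another, with the breaking bond expected to be somewhat the shorter of the two. The forecaster concluded that the transition state would be central.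

Now the geometry of the saddle point. The calculation gives lengths of 1.69 Å for C8-O2 and 1.59 Å for C8-N6 at the transition state. A word on definitions comes next: charges are IAO charges and bond orders are Wiberg bond orders in the IAO basis, at B3LYP-D3(BJ)/def2-SVP on the data set's geometries. On that footing the calculation gives a bond order of 0.50 for C8-O2 at the transition state and a bond order of 0.67 for C8-N6. On how far each has come: C8-O2 has made 45% of its change in bond order, and C8-N6 has made 33% of its change in bond order. As a mean for the pair, the two forming and breaking bonds have made 39% of their change in bond order on average. The calculation also gives a synchronicity of 0.85 at the transition state. The charges on the three ring atoms show N6 with a charge of -0.04 e at the transition state, C8 with a charge of 0.10 e and O2 with a charge of -0.45 e.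

The next question is how high the saddle point stands. For what comes now, energies are given in electronic energy at B3LYP-D3/TZVP in the gas phase, unless something else is named, and a barrier is counted from the reactant as the data set optimised it on its own. The energies are the RGD1 data set's own, at B3LYP-D3/TZVP; the set assigned the saddle point to this reaction with a trained classifier and reports no path followed from it at a DFT level; bond orders and charges are ours, at B3LYP-D3(BJ)/def2-SVP on the data set's geometries. For the forward step the calculation gives a barrier of 53.4 kcal/mol in electronic energy at B3LYP-D3/TZVP in the gas phase (above the reactant as the data set optimised it on its own). Between the two sides it gives a reaction energy of -6.0 kcal/mol in electronic energy at B3LYP-D3/TZVP in the gas phase (between the molecules of the two sides, each as the data set optimised it on its own). For the way back it gives a reverse barrier of 59.4 kcal/mol in electronic energy at B3LYP-D3/TZVP in the gas phase (above the product as the data set optimised it on its own).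

The verdicts can be taken item by item. On the height of the climb: the blind forecast of 38.0 kcal/mol for the barrier in electronic energy at B3LYP-D3/TZVP in the gas phase (above the reactant as the data set optimised it on its own) came out 15.4 kcal/mol too low. On the forming bond: the blind forecast of 2.05 Å for C8-O2 at the transition state came out 0.36 Å too long. On the breaking bond: the forecast of 1.92 Å for C8-N6 came out 0.33 Å too long. On the character of the saddle point: the blind forecast that the transition state would be central does not hold: this is an early transition state.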